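`COC(=O)[c:4]1[n:8][n:3][cH:7][n:10][n:2]1.CC[C:11]#[CH:6]`

C4-C6 and C7-C11 are the two bonds to be made in `COC(=O)[c:4]1[n:8][n:3][cH:7][n:10][n:2]1.CC[C:11]#[CH:6]>>CC[C:11]1=[CH:6][C@:4]2(C(=O)OC)[N:8]=[N:3][C@H:7]1[N:10]=[N:2]2`.

The step drawn here, read from left to right, is a Diels-Alder reaction of an azine with an alkyne.

What are the two molecules on the left? The first, `COC(=O)[c:4]1[n:8][n:3][cH:7][n:10][n:2]1`, is a six-membered ring of four nitrogens and two carbons, C4 and C7, with the nitrogens in two adjacent pairs, N2 with N10 and N8 with N3. The second, `[CH:6]#[C:11]CC`, is a terminal alkyne, and its triple bond is C6-C11.

What stands on the right? One molecule, `CC[C:11]1=[CH:6][C@:4]2(C(=O)OC)[N:8]=[N:3][C@H:7]1[N:10]=[N:2]2`, which is bicyclic. C4 and C7 are its two bridgehead carbons, and each is drawn as a stereocentre.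

Which bonds are gone? No pair of bonded atoms on the left comes apart as drawn; the changes lie in bond order. C4-N2, C4-N8, N3-C7 and N10-C7 each drop to a single bond. N2-N10 and N8-N3 each rise to a double bond. C6-C11 is drawn triple on the left and double on the right.

What sits at the reacting atoms? C4 carries the methyl ester group and C7 a hydrogen. C11 carries the ethyl group and C6 a hydrogen. The new bond C4-C6 joins the ester-bearing carbon to the alkyne's terminal carbon, and C7-C11 joins the ring's hydrogen-bearing carbon to the ethyl-bearing one.

Everything here is at B3LYP-D3(BJ)/def2-SVP in the gas phase, the geometries and harmonic frequencies too; both reaction energies are differences between the separate, relaxed molecules of the two sides, product side less reactant side; throughout this class two molecules become one; the free energies refer to 298.15 K and to ideal gases at 1 atm each; by the entropy term is meant minus the temperature times the step's change of entropy: plus where entropy falls, minus where it rises.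

This step's reaction energy: -45.0 kcal/mol in electronic energy, -27.2 kcal/mol in free energy; the correction is +17.8 kcal/mol.

Two molecules end as one, so free motion has turned into vibration: the entropy term alone comes to +15.6 kcal/mol; zero-point energy and thermal enthalpy account for the other +2.2 kcal/mol of the correction.

For the 30,148 computed steps of whatever class in which two molecules become one, the largest with 28 non-hydrogen atoms, the median of the corrections is +18.1 kcal/mol and four in five fall between +16.0 kcal/mol and +19.8 kcal/mol; where no class is known, the rule by the count of molecules serves: add 18.1 kcal/mol to the electronic reaction energy and keep a margin of 2.1 kcal/mol. That count is mostly of cycloadditions, though, and a whole class of any kind can lie outside its margin, often at about 15 kcal/mol.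

For the 182 steps counted in this class alone the correction has a median of +17.7 kcal/mol and spans +15.7 kcal/mol to +19.3 kcal/mol in four cases of five; the step told here stands inside that range.

For a further step of the class: add 17.7 kcal/mol to its electronic reaction energy to obtain the one in free energy; margin 2.0 kcal/mol, that range's farthest reach from its median, which covers at least four in five of the counted steps; a margin here is on the correction alone, not on the reaction energy's own accuracy.

For this step the estimate by the count of molecules is -26.9 kcal/mol, the computed value -27.2 kcal/mol: 0.3 kcal/mol away, inside the count's margin of 2.1 kcal/mol.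

The class's rule yields -45.0 kcal/mol plus 17.7 kcal/mol, that is -27.3 kcal/mol, and leaves 0.1 kcal/mol to the computed -27.2 kcal/mol: inside the class's margin of 2.0 kcal/mol; of the two the class's rule lands nearer.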